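The first thought on seeing `CC(O)([C:9](O)=[O:3])[CH2:4][CH:1](C)[CH3:2]>>CC1(O)[C:9](O)([OH:3])[CH2:4]1.C[CH:1]=[CH2:2]` is of a hydrogen transfer paired with a carbon shift. C2-H2 breaks and O3-H2 forms. C1-C4 breaks and C4-C9 forms, closing a ring of three atoms with the carbon that bears the methyl and hydroxyl groups. C1-C2 rises to a double bond in propene, and C9-O3 drops to a single bond.

What would such a step cost, judged from the drawing alone? The forecaster reasoned that closing a three-membered ring would be costly. The forecaster argued that a carbon-carbon bond and the carbonyl pi bond would be traded for a ring bond and an alkene pi bond. The forecaster thought that the new oxygen-hydrogen bond alone would compensate. The forecaster concluded that the step would run uphill. A barrier was expected at the height of a high-energy pericyclic fragmentation with added cost. An uphill step should have a transition state resembling the products. The forecaster inferred that C1-C4 would be stretched beyond a normal single bond. O3-H2 should be close to a finished hydroxyl bond. The forecaster concluded that the transition state would be late.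

Each of these claims needs a number of its own. Take the breaking carbon-carbon bond. Along the computed path it has a C1-C4 distance of 1.54 Å at the reactant end of the path and then a C1-C4 distance of 2.45 Å at the transition state. The forecast of 2.20 Å for C1-C4 came out 0.25 Å too short. The new ring bond shows a C4-C9 distance of 1.79 Å and a C4-C9 distance of 1.50 Å at the product end of the path.

Where does the hydrogen stand between C2 and O3? The bond it leaves has a C2-H2 distance of 1.10 Å at the reactant end of the path and then a C2-H2 distance of 1.28 Å at the transition state. The bond it joins has an O3-H2 distance of 0.98 Å at the product end of the path and an O3-H2 distance of 1.33 Å at the transition state. The forecast of 1.25 Å for O3-H2 came out 0.08 Å too short, which counts as a hit.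

What, then, does the step cost? Unless something else is named, an energy here is an electronic energy at ωB97M-V/def2-TZVP on geometries from B3LYP-D3(BJ)/def2-SVP in the gas phase, and a barrier is counted from the minimum at the reactant end of the path. For the balance of the whole step the calculation has a reaction energy of 53.8 kcal/mol in electronic energy between the minima at the two ends of the path at ωB97M-V/def2-TZVP//B3LYP-D3(BJ)/def2-SVP in the gas phase. The climb comes out as a 99.2 kcal/mol barrier in electronic energy above the minimum at the reactant end of the path at ωB97M-V/def2-TZVP//B3LYP-D3(BJ)/def2-SVP in the gas phase. The blind forecast of 70.0 kcal/mol for the barrier in electronic energy above the minimum at the reactant end of the path at ωB97M-V/def2-TZVP//B3LYP-D3(BJ)/def2-SVP in the gas phase came out 29.2 kcal/mol too low.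

That leaves the look of the saddle point, and a sceptic asks what the terms mean before reading anything into them. By bond order is meant the Wiberg bond order in the IAO basis, by charge the IAO charge, at B3LYP-D3(BJ)/def2-SVP. The migrating C4 carries -0.24 e on C4 at the reactant end of the path, then -0.35 e on C4 at the transition state. The travelling hydrogen carries 0.12 e on H2 at the reactant end of the path, then 0.24 e on H2 at the transition state. What of the two bonds that change only in order? The calculation has C1-C2 with a bond order of 1.36 and C9-O3 with a bond order of 1.32.

How many stages does the path have? The path has a single stage. Among the carbon-carbon bonds, C1-C4 has made 71% of its change in bond order at the transition state, and C4-C9 has made 62% of its change in bond order. For the hydrogen, C2-H2 has made 47% of its change in bond order, and O3-H2 has made 42% of its change in bond order. O3-H2 is thus less far along than the nearly finished hydroxyl bond that the forecaster expected. At the transition state, C2-H2 and O3-H2 are about equally far along. The step carries a synchronicity of 0.87 at the transition state. The four forming and breaking bonds have made 55% of their change in bond order on average at the transition state. The blind forecast that the transition state would be late does not hold: the transition state is central.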